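As drawn, the reactant `C/[N:7]=[N:5]\[N:8](C)[CH2:6]C` is a chain of three nitrogen atoms. N8 carries a methyl group and the ethyl group, whose methylene carbon is C6. N8 is singly bonded to the middle nitrogen N5, and N5 is doubly bonded to N7, which carries a methyl group of its own. In the product `C[N:7](/[N:5]=[N:8]/C)[CH2:6]C` the ethyl group sits on N7, and the double bond is drawn between N5 and N8. Setting the two drawings side by side, C6-N7 forms and C6-N8 breaks, while N8-N5 rises to a double bond and N5-N7 drops to a single bond. The four reacting atoms C6, N8, N5 and N7 close a ring of four at the saddle point. Each terminal nitrogen bears one methyl group on both sides of the equation, so the two drawings differ in where the ethyl group is attached and in the geometry drawn about the double bond.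

The forecaster reasoned that two ends so alike should give a symmetric saddle point. It thought that C6 would stand about equally distant from N7 and N8, and that neither bond would be further along than the other. The forecaster argued that a saturated carbon should hold two partial bonds poorly, and that the short nitrogen chain would force poor overlap at both. Both partial bonds were therefore expected to be long. The forecaster judged that delocalisation onto the nitrogen framework and the methyl groups would help only slightly, and that the unfavourable topology of such a shift should make the barrier a high one.

Turning to the geometry of the four-membered ring, the calculation gives 2.24 Å for C6-N7 and 2.25 Å for C6-N8 at the transition state. On the forming bond: the forecast of 2.05 Å for C6-N7 came out 0.19 Å too short. On the breaking bond: the forecast of 2.05 Å for C6-N8 came out 0.20 Å too short.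

Distances alone say nothing about how far each bond has changed, and for that a definition is needed: the charges are IAO charges and the bond orders are of Wiberg's kind, in the IAO basis, at B3LYP-D3(BJ)/def2-SVP on the data set's geometries. The calculation gives C6-N7 with a bond order of 0.38 at the transition state and C6-N8 with a bond order of 0.38. Within the nitrogen chain it gives N8-N5 with a bond order of 1.51 and N5-N7 with a bond order of 1.50. On how far each has come: C6-N7 has made 37% of its change in bond order, and C6-N8 has made 62% of its change in bond order. On the two changing bonds: the blind forecast that the two bonds would be equally far along at the transition state does not hold: C6-N8 is further along than C6-N7 at the transition state. For the pair as a whole, the two forming and breaking bonds have made 49% of their change in bond order on average at the transition state, and this is a central transition state.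

What remains is the cost of the step, and a convention has to be fixed for it: what follows is electronic energy at B3LYP-D3/TZVP in the gas phase wherever nothing else is named, with each barrier counted from the reactant as the data set optimised it on its own. Bond orders and charges are ours, at B3LYP-D3(BJ)/def2-SVP on the geometries of the RGD1 data set; the energies are that set's own, at B3LYP-D3/TZVP; the set assigned the saddle point to this reaction with a trained classifier, and it reports no path followed from it at a DFT level. For the shift of the ethyl group the calculation gives a barrier of 61.7 kcal/mol in electronic energy at B3LYP-D3/TZVP in the gas phase (above the reactant as the data set optimised it on its own). On the height of the barrier: the blind forecast of 43.0 kcal/mol for the barrier in electronic energy at B3LYP-D3/TZVP in the gas phase (above the reactant as the data set optimised it on its own) came out 18.7 kcal/mol too low. Comparing the two sides, the calculation gives a 0.0 kcal/mol reaction energy in electronic energy at B3LYP-D3/TZVP in the gas phase (between the molecules of the two sides, each as the data set optimised it on its own). For the way back it gives a reverse barrier of 61.7 kcal/mol in electronic energy at B3LYP-D3/TZVP in the gas phase (above the product as the data set optimised it on its own).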